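Notes to self on one step: `C[N:1](C)Cc1ccc(F)cc1.C#C[CH2:2][Br:4]>>C#C[CH2:2][N+:1](C)(C)Cc1ccc(F)cc1.[Br-:4]`. At first sight of these structures the forecaster thought the amine nitrogen would attack the methylene carbon from the back side and would push bromide out in one concerted substitution. The step drawn here, read from left to right, is a Menshutkin reaction (an amine with an alkyl halide). Partner A is `C[N:1](C)Cc1ccc(F)cc1`, which bears N1, and partner B is `C#C[CH2:2][Br:4]`, which bears C2 and Br4. Reading the drawing: N1 carries two methyl groups and a para-fluorobenzyl group, and C2 is a methylene carbon bonded to Br4 and to the alkyne. N1-C2 forms and C2-Br4 breaks, so N1 ends with four carbon substituents and a formal positive charge, and bromine leaves as the free anion.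

Next, the height of the climb, as reasoned from the structures alone. The forecaster reasoned that charge separation would grow along the path. It reasoned that a polar medium should therefore favour the transition state over the neutral pair. The forecaster argued that the alkyne next to C2 should overlap with the orbital developing there and should lower the barrier below that of a saturated primary bromide. The forecaster thought the linear alkyne would add little hindrance. The forecaster judged the benzyl arm a small burden and thought the para-fluorine would weaken the donor strength of the nitrogen only slightly. The forecaster concluded that one definite figure for the barrier should come out of these points.

For the geometry the forecaster pictured a carbon-bromine bond stretched beyond its equilibrium length and a nitrogen-carbon bond still clearly longer than its final length. The forecaster assumed the step would be mildly exothermic to roughly thermoneutral. It reasoned that bond making and bond breaking would advance together and that bromide would be partly gone at the saddle point. The forecaster concluded that the transition state would be central.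

Now to the calculation. Frontier orbitals, to start with: the computed levels include the HOMO of partner A at -5.9 eV at B3LYP-D3(BJ)/ma-def2-SVP (with p functions on hydrogen) and the LUMO of partner B at -1.5 eV at B3LYP-D3(BJ)/ma-def2-SVP (with p functions on hydrogen). Across the two pairings of filled and empty orbitals, the gap from the HOMO of partner B to the LUMO of partner A at B3LYP-D3(BJ)/ma-def2-SVP (with p functions on hydrogen), 7.1 eV, is larger than the gap from the HOMO of partner A to the LUMO of partner B at B3LYP-D3(BJ)/ma-def2-SVP (with p functions on hydrogen), 4.4 eV.

On to the path itself. The path runs in one stage, and its saddle point has a single imaginary frequency of 364i cm-1. N1-C2 makes up 54% of the stretching of the two forming and breaking bonds in the imaginary mode, and C2-Br4 makes up 46% of the stretching of the two forming and breaking bonds in the imaginary mode.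

Geometry comes next. For the breaking bond the optimised structures have C2-Br4 at 2.02 Å at the reactant end of the path and C2-Br4 at 2.42 Å at the transition state. The forecast of 2.42 Å for C2-Br4 is exactly the calculated value and counts as a hit. The forming bond takes its turn, and the computed geometries hold N1-C2 at 1.52 Å at the product end of the path and N1-C2 at 2.35 Å at the transition state. The forecast of 2.10 Å for N1-C2 is 0.25 Å shorter than the calculated value.

Then the energies, and their convention needs writing down once. Barriers are counted from the complex of the two partners; the geometries were optimised in that medium too; unless something else is named they are given in electronic energy, in a conductor-like polarizable continuum model of acetonitrile, at M06-2X/def2-TZVP//B3LYP-D3(BJ)/ma-def2-SVP (with p functions on hydrogen). For the climb itself the calculation lands on a barrier in electronic energy above the complex of the two partners at M06-2X/def2-TZVP//B3LYP-D3(BJ)/ma-def2-SVP (with p functions on hydrogen) in a conductor-like polarizable continuum model of acetonitrile that comes to 11.4 kcal/mol. The blind forecast of 17.0 kcal/mol for the barrier in electronic energy above the complex of the two partners at M06-2X/def2-TZVP//B3LYP-D3(BJ)/ma-def2-SVP (with p functions on hydrogen) in a conductor-like polarizable continuum model of acetonitrile lies 5.6 kcal/mol over the calculated value. Over the whole step comes a reaction energy of -28.8 kcal/mol in electronic energy between the minima at the two ends of the path at M06-2X/def2-TZVP//B3LYP-D3(BJ)/ma-def2-SVP (with p functions on hydrogen) in a conductor-like polarizable continuum model of acetonitrile. At this level, and between these minima, the step is more exothermic than the forecaster assumed.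

The remaining question is the look of the transition state. By bond order is meant the Wiberg bond order in the IAO basis, by charge the IAO charge, at B3LYP-D3(BJ)/ma-def2-SVP (with p functions on hydrogen). The saddle point has an N1-C2 bond order of 0.24 at the transition state and a C2-Br4 bond order of 0.51. Set against the two ends of the path, N1-C2 has made 25% of its change in bond order, and C2-Br4 has made 44% of its change in bond order. Between the partners, partner A has given up 0.26 e of charge at the transition state, and partner B has taken up 0.26 e of charge at the transition state. On average the two forming and breaking bonds stand at 35% of their change in bond order at the transition state. The blind forecast that the transition state would be central does not hold: this is an early transition state.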